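I start with what is drawn: `F[C:1]([CH:6]=[CH2:2])=[CH2:8].c1cc(C[CH:4]=[O:3])co1>>F[C:1]1=[CH:6][CH2:2][C@@H:4](Cc2ccoc2)[O:3][CH2:8]1`. Fluorine sits on C1 of the diene `[CH2:2]=[CH:6][C:1](=[CH2:8])F`. C1 is bonded to C8 and to C6. C2 and C8 are the two methylene ends of the diene. The aldehyde `[O:3]=[CH:4]Cc1ccoc1` has C4 double-bonded to O3. A methylene sits next to C4, and the 3-furyl ring hangs on that methylene. That methylene is where the members part ways. The diene stays the same in all four.

I commit to the bonds now. C2-C4 forms. C8-O3 forms. Two bonds form, and the reacting atoms close a ring of six atoms. C6-C1 rises to a double bond. C2-C6 drops to a single bond. C1-C8 drops to a single bond. C4-O3 drops to a single bond. All four members share this change.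

What differs? The 2-furyl member `[O:3]=[CH:4]Cc1ccco1` has its ring attached through the carbon right beside the ring oxygen. In the 3-furyl member one ring carbon stands between the attachment carbon and the ring oxygen. The pentafluorophenyl member `[O:3]=[CH:4]Cc1c(F)c(F)c(F)c(F)c1F` has a six-membered carbon ring on the methylene, with fluorine on the five free ring carbons. The fluoro member `[O:3]=[CH:4]CF` has one fluorine atom on the methylene. I sort them into two groups. Three members carry a ring, two of them furyl and one pentafluorophenyl. One member carries a single atom. In all four the group stands on the carbon next to C4.

Next comes what a forecaster expected from these structures. The forecaster reasoned that the carbonyl group would be the electron-poor partner. It reasoned that any pull on the electron density at C4 and O3 should ease the reaction. The forecaster expected that the fluoro member would have the lowest barrier, because its fluorine would pull from the closest position. The forecaster judged that the pentafluorophenyl member should come second, because the intervening methylene would weaken the pull of its ring. The forecaster thought that the two furyl rings would be the poorest activators. It argued that the ring oxygen beside the point of attachment should give the 2-furyl member some inductive pull. The forecaster expected that the 3-furyl member would carry the highest barrier and that the 2-furyl member would stand below it.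

Time for the energies, and I fix the convention: unless something else is named, an energy here is an electronic energy at ωB97M-V/def2-TZVP on geometries from B3LYP-D3(BJ)/def2-SVP in the gas phase and a barrier is counted from the separated molecules. Each member's transition state is the exo one; the endo paths are not compared here. The blind forecast that the barriers would rise in the order the fluoro member, the pentafluorophenyl member, the 2-furyl member and the 3-furyl member does not hold: in rising order of the barrier in electronic energy above the separated molecules at ωB97M-V/def2-TZVP//B3LYP-D3(BJ)/def2-SVP in the gas phase: the fluoro member, 27.5 kcal/mol; the 3-furyl member, 28.7 kcal/mol, and the 2-furyl member, 28.9 kcal/mol, about the same; the pentafluorophenyl member, 30.3 kcal/mol. The series spans a range of 2.8 kcal/mol between the lowest and the highest value of the barrier in electronic energy above the separated molecules at ωB97M-V/def2-TZVP//B3LYP-D3(BJ)/def2-SVP in the gas phase in the series.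

I turn to the geometry. How long are the two forming bonds? The optimised structures have lengths of 2.01 Å for C2-C4 and 2.05 Å for C8-O3 at the transition state of the 3-furyl member, and lengths of 2.06 Å for C2-C4 and 2.02 Å for C8-O3 at the transition state of the 2-furyl member. The other two members have lengths of 2.08 Å for C2-C4 and 2.03 Å for C8-O3 at the transition state of the pentafluorophenyl member, and lengths of 2.03 Å for C2-C4 and 2.06 Å for C8-O3 at the transition state of the fluoro member.

How evenly do the two bonds change? I pin down the measure here: the bond orders are of Wiberg's kind, in the IAO basis, at B3LYP-D3(BJ)/def2-SVP. The furyl pair comes with a synchronicity of 0.85 at the transition state of the 3-furyl member and a synchronicity of 0.89 at the transition state of the 2-furyl member. The remaining pair comes with a synchronicity of 0.89 at the transition state of the pentafluorophenyl member and a synchronicity of 0.86 at the transition state of the fluoro member.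

How far have the bonds come? The two forming bonds have made 43% of their change in bond order on average at the transition state of the 3-furyl member, and the two forming bonds have made 42% of their change in bond order on average at the transition state of the 2-furyl member. Turning to the other pair, the two forming bonds have made 41% of their change in bond order on average at the transition state of the pentafluorophenyl member, and the two forming bonds have made 41% of their change in bond order on average at the transition state of the fluoro member. Where on the path does that put the saddle point? The transition state is central in all four members.

Now the reaction energies. In rising order of the reaction energy in electronic energy between the separate, relaxed molecules of the two sides at ωB97M-V/def2-TZVP//B3LYP-D3(BJ)/def2-SVP in the gas phase: the fluoro member, -28.4 kcal/mol, and the 2-furyl member, -28.2 kcal/mol, about the same; the pentafluorophenyl member, -27.0 kcal/mol, and the 3-furyl member, -26.3 kcal/mol, about the same.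

Does the reaction energy go along with the barrier here?

Among the four members, in every pair that differs in both, the lower barrier in electronic energy above the separated molecules at ωB97M-V/def2-TZVP//B3LYP-D3(BJ)/def2-SVP in the gas phase goes with the lower reaction energy between the separate, relaxed molecules of the two sides; in two further pairs the barrier differs though the reaction energy does not.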